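`[H]/N=[C:7](\C)[NH:4][NH:9][NH2:1]`

Student: How high is the barrier for this fragmentation, and what does each level of theory say about it?

Tutor: Start with the ring of atoms in which the bonds change. At the saddle point the reacting atoms C7, N4, N9, N1 and H1 form a ring of five atoms. To see how it comes about, read the labelled reactant `[H]/N=[C:7](\C)[NH:4][NH:9][NH2:1]`. C7 is the imine carbon; it carries a methyl group and a chain of three nitrogen atoms, N4, N9 and N1, in that sequence. H1 stands on N1, the nitrogen at the end of the chain.

The whole step is `[H]/N=[C:7](\C)[NH:4][NH:9][NH2:1]>>[H]/N=[CH:7]\C.[H]/[N:1]=[NH+:9]/[NH-:4]`. Reading across it, N1-H1 breaks and C7-H1 forms, which means that the hydrogen crosses from the end of the chain to the carbon where the chain begins. In the same step N4-C7 breaks, and the chain leaves as a fragment of its own. The products are the imine `[H]/N=[CH:7]\C`, in which C7 now bears the former H1, and the three-nitrogen fragment `[H]/[N:1]=[NH+:9]/[NH-:4]`, drawn with a positive formal charge on N9, a negative one on N4, and a double bond between N9 and N1.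

The saddle point and the minima on both sides of it were optimised at B3LYP-D3(BJ)/def2-SVP. The two other levels are single points on those geometries. That leaves your questions open. How high is the climb at the level of the geometries? What do the other two levels give for the same climb? By how much does each of them move the number?

One convention comes before any energy: unless something else is named, an energy here is an electronic energy at B3LYP-D3(BJ)/def2-SVP in the gas phase, and a barrier is counted from the minimum at the reactant end of the path.

As for the barriers, on the geometries optimised at B3LYP-D3(BJ)/def2-SVP, the saddle point's and those of the minima on both sides, the barrier in electronic energy above the minimum at the reactant end of the path in the gas phase comes to 71.0 kcal/mol at B3LYP-D3(BJ)/def2-SVP, 80.2 kcal/mol at M06-2X/def2-TZVP and 78.8 kcal/mol at ωB97M-V/def2-TZVP.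

The reaction energies belong in a paragraph of their own. Between reactant and products the calculation finds a 23.3 kcal/mol reaction energy in electronic energy between the minima at the two ends of the path at B3LYP-D3(BJ)/def2-SVP in the gas phase. Next comes a 29.8 kcal/mol reaction energy in electronic energy between the minima at the two ends of the path at M06-2X/def2-TZVP//B3LYP-D3(BJ)/def2-SVP in the gas phase. The third value is a 28.3 kcal/mol reaction energy in electronic energy between the minima at the two ends of the path at ωB97M-V/def2-TZVP//B3LYP-D3(BJ)/def2-SVP in the gas phase.

Now the shifts of the barrier, in the same order of levels. Going from B3LYP-D3(BJ)/def2-SVP to M06-2X/def2-TZVP//B3LYP-D3(BJ)/def2-SVP, in electronic energy in the gas phase, raises the barrier, counted from the minimum at the reactant end of the path, by 9.2 kcal/mol. Going from B3LYP-D3(BJ)/def2-SVP to ωB97M-V/def2-TZVP//B3LYP-D3(BJ)/def2-SVP, in electronic energy in the gas phase, raises the barrier, counted from the minimum at the reactant end of the path, by 7.9 kcal/mol.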